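`Fc1ccccc1[C:3]#[N+:2][O-:1].C[C:8](C)=[CH2:9]`

Student: When the nitrile oxide adds to isobutene, how do I follow the two new bonds along the way, and where does the top of the hill lie?

Start with the ring of atoms in which the bonds change. It has five members: O1, N2 and C3 from the nitrile oxide `Fc1ccccc1[C:3]#[N+:2][O-:1]`, and C8 and C9 from the alkene `C[C:8](C)=[CH2:9]`. O1 carries the formal negative charge and N2 the positive one. C3 is bonded to the fluorophenyl ring. C8 bears the two methyl groups, and C9 is the methylene end.

Now read the product, `C[C:8]1(C)[C:3](c2ccccc2F)=[N:2][O:1][CH2:9]1`. C3 is joined to C8, and O1 is joined to C9, so two bonds form: C3-C8 forms and O1-C9 forms. Within the old skeleton, C3-N2 drops to a double bond, and C8-C9 drops to a single bond. The ring of the product has five atoms, with the two methyl groups on the carbon next to C3.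

That leaves the open questions. How long are the two new bonds at a given place on the path, and what does the energy do there? Where does the transition state lie? How high is the barrier? Is there any stop on the way?

Two conventions are needed for what comes next. For the energies, barriers are counted from the complex of the two partners; unless something else is named they are given in electronic energy, in the gas phase, at B3LYP-D3(BJ)/def2-SVP. For the bonds, the charges are IAO charges and the bond orders are of Wiberg's kind, in the IAO basis.

As for stops on the way, the path has a single stage.

Now walk the path from the reactant end. Look at the two gaps, the one between C3 and C8 and the one between O1 and C9, and at the energy beside them. In the computed path, 25% into the stretch of the path in which the bonds change, the electronic energy at B3LYP-D3(BJ)/def2-SVP in the gas phase stands at 18.8 kcal/mol above the complex of the two partners; C3-C8 is 2.35 Å long (bond order 0.18), O1-C9 is 2.33 Å long (0.17).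

Where is the saddle point relative to that? According to the calculation, the transition state lies at 35% of the stretch of the path in which the bonds change. In terms of progress, judged by how far the bond changes have come, the transition state is early.

How high is that saddle point? The path's own top corresponds to a barrier of 19.9 kcal/mol in electronic energy above the complex of the two partners at B3LYP-D3(BJ)/def2-SVP in the gas phase. A second energy on the same geometry yields a barrier of 22.4 kcal/mol in electronic energy above the complex of the two partners at ωB97M-V/def2-TZVP//B3LYP-D3(BJ)/def2-SVP in the gas phase.

You also asked how to follow each new bond separately. A useful marker for each is its midpoint. For the carbon-carbon bond, C3-C8 is half changed at 49% of the stretch of the path in which the bonds change. For the oxygen-carbon bond, O1-C9 is half changed at 53% of that stretch.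

Finally, go to the product end and look at the same two distances once more, now as bonds of the closing ring, and at the energy. There, 99% into the stretch of the path in which the bonds change, the electronic energy at B3LYP-D3(BJ)/def2-SVP in the gas phase stands at 22.4 kcal/mol below the complex of the two partners; C3-C8 is 1.60 Å long (bond order 0.92), O1-C9 is 1.59 Å long (0.87).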